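`C=CC[N+:5](=[CH2:9])[O-:3].C1CC1[CH:4]=[CH2:6]>>C=CC[N:5]1[CH2:9][C@H:4](C2CC2)[CH2:6][O:3]1`

`C=CC[N+:5](=[CH2:9])[O-:3].O=[N+]([O-])[CH:4]=[CH2:6]>>C=CC[N:5]1[CH2:9][C@H:4]([N+](=O)[O-])[CH2:6][O:3]1`

Read from left to right, both reactions drawn here are of one class: each is a 1,3-dipolar cycloaddition of a nitrone to an alkene.

Single change between the two structures: the group on C4 of the alkene, a cyclopropyl ring in the cyclopropyl member and a nitro group in the nitro member. The nitrone is the same molecule in both, `C=CC[N+:5](=[CH2:9])[O-:3]`: N5 bears an allyl group and O3, and is double-bonded to the methylene carbon C9. Formal charges: plus on N5, minus on O3. The alkene is `[CH2:6]=[CH:4]C1CC1` in the cyclopropyl member and `[CH2:6]=[CH:4][N+](=O)[O-]` in the nitro member; its two carbons are C4 and the terminal methylene C6. Two bonds form in each reaction: C9-C4 and O3-C6. C9-N5 drops to a single bond, C4-C6 drops to a single bond, and no bond is drawn as breaking. The changed group therefore sits directly on an atom that gains a bond. Products: `C=CC[N:5]1[CH2:9][C@H:4](C2CC2)[CH2:6][O:3]1` for the cyclopropyl member and `C=CC[N:5]1[CH2:9][C@H:4]([N+](=O)[O-])[CH2:6][O:3]1` for the nitro member. Each has a saturated ring of five atoms, running O3, N5, C9, C4, C6 and back to O3, and is drawn without formal charges in that ring. The allyl group stays on N5, its double bond untouched.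

Every barrier below is an electronic energy in the gas phase; a gap is called only where it is larger than 1.0 kcal/mol; each structure is the one optimised at B3LYP-D3(BJ)/def2-SVP, whatever the level of its energy; the two barriers have one kind of zero: the separated molecules.

At M06-2X/def2-TZVP the barrier is 15.1 kcal/mol for the cyclopropyl member and 2.1 kcal/mol for the nitro member: the nitro member has the lower one, by 13.0 kcal/mol.

At ωB97M-V/def2-TZVP, the cyclopropyl member has a barrier of 14.3 kcal/mol and the nitro member one of 2.5 kcal/mol, a gap of 11.8 kcal/mol with the nitro member as the lower.

With the change of level the cyclopropyl member's barrier moves by -0.8 kcal/mol and the nitro member's by +0.4 kcal/mol; taken as the nitro member's barrier less the cyclopropyl member's, the gap is -13.0 kcal/mol at M06-2X/def2-TZVP and -11.8 kcal/mol at ωB97M-V/def2-TZVP, a move of 1.2 kcal/mol.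

With 268 pairs of 330 reactions of this class counted, by size, the median move is 0.7 kcal/mol for a barrier and 0.2 kcal/mol for a gap, and eight gaps of ten move by 0.5 kcal/mol or less; counted over the 170 pairs whose gap is called at M06-2X/def2-TZVP: the same order at ωB97M-V/def2-TZVP in 159, the other order in none, too close to call in 11; this pair is one of those counted.

Should a further pair of this class come up, take the gap at M06-2X/def2-TZVP as the estimate of the gap at ωB97M-V/def2-TZVP, usually to within 0.5 kcal/mol; a single barrier is another matter: its median move, 0.7 kcal/mol, is at least twice the gap's, 0.2 kcal/mol; how true either level is lies outside these numbers.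

Here the gap moves by 1.2 kcal/mol and so lies beyond the 0.5 kcal/mol that eight of ten keep; and the order stands: the lower barrier is the nitro member's at M06-2X/def2-TZVP and at ωB97M-V/def2-TZVP.

How often such an estimate holds was counted on some computed cases of the class; for further cases it may hold less often.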